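Which bonds have to be made and broken between the labelled atoms of `[H]/N=[C:8](N)/[C:9](=N\[H])/[N:7]=[N:4]\C>>[H]/N=[C:8](N)/[N+:7](=[N:4]/C)/[C-:9]=N/[H]`? This step is classed by the bonds that change in it: a carbon-nitrogen bond forms and a carbon-carbon bond breaks; the other members are steps that start from one molecule, taken from two public data sets and computed anew, that share this pattern. The sorting looks at the changing bonds and at which of them share an atom, at nothing beyond in the molecule; the members hold up to 10 non-hydrogen atoms.

Read the labels with me. You have to make C8-N7 and break C9-C8, and those two bonds share C8. What are you starting from? It is one open-chain molecule with no formal charges drawn, and you can count five nitrogen atoms and three carbon atoms in it. C8 and C9 are joined to each other. Each of them has a double bond to an imine nitrogen, and each of those nitrogens carries one hydrogen. C8 also bears an amino group. C9 also bears N7, which has a double bond to N4, and N4 ends the chain with a methyl group. Where does that leave C8 and N7 in the drawing? Both are bound to C9, so the new bond links two neighbours of C9.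

What is new in the product? The C8-N7 bond forms, and C8 keeps its amino group and its imine nitrogen. N7 now bears three atoms, C8, C9 and N4, and a formal plus charge. C9 now has two neighbours, N7 and its imine nitrogen, and it bears a formal minus charge.

The two barriers are taken from the minimum at the reactant end of the path; one level serves throughout, B3LYP-D3(BJ)/def2-SVP, for geometries and harmonic frequencies too; free energies are for an ideal gas at 1 atm, 298.15 K; in this class one molecule passes through the saddle point. A Gibbs free energy of activation adds to the electronic barrier the changes in zero-point energy, thermal enthalpy and, times minus the temperature, entropy. This step's barrier goes from 63.6 kcal/mol in electronic energy to 60.1 kcal/mol in free energy: by -3.5 kcal/mol. Taken alone the entropy term amounts to -0.4 kcal/mol; with one molecule, translation is kept and rotation nearly so, and what changes is vibration. 250 of this class's steps give a median correction of -2.0 kcal/mol; their middle four fifths span -3.3 kcal/mol to -1.3 kcal/mol; the step told here lies under that range. On a further step of the class take 2.0 kcal/mol off the electronic barrier and keep a margin of 1.3 kcal/mol: that held in at least four of five counted steps. What the median correction gives here, 61.6 kcal/mol, misses the computed 60.1 kcal/mol by 1.5 kcal/mol: outside the margin. For steps much like this one the more reliable ωB97M-V/def2-TZVP puts the electronic barrier about 5 kcal/mol higher than B3LYP-D3(BJ)/def2-SVP does, which would make it about 69 kcal/mol for this step.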